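`C[CH:4]=[CH2:2].O[CH2:9][CH2:6][OH:8]`

A methyl group sits on C4 of propene and C2 is a plain methylene end, while in ethylene glycol C9 carries a hydroxyl group and its neighbour C6 carries O8, with H8 on that oxygen: `C[CH:4]=[CH2:2].O[CH2:9][CH2:6][OH:8]>>[O:8]=[CH2:6].C[CH:4]([CH3:2])[CH2:9]O`. Two molecules go in and two come out in this one step. By its class are meant the steps of two public data sets, computed anew, that share its pattern of bonds formed, broken and changed in order between the same elements. The methyl group on C4 and the hydroxyl group on C9 are bystanders as drawn: none of their bonds changes. The diol comes apart across its central bond, so C6-C9 breaks, and O8-H8 breaks as well. H8 moves to the methylene end, where the new H8-C2 bond forms. C9 moves to the other alkene carbon, where the new C9-C4 bond forms. Each alkene carbon thus takes one new atom: a hydrogen at the unsubstituted end, a carbon at the end with the methyl group. C4-C2 drops to a single bond and C6-O8 rises to a double bond. At the saddle point the reacting atoms form a ring of six atoms, running O8, H8, C2, C4, C9, C6 and back to O8. One product is formaldehyde, in which C6 bears two hydrogens and a double bond to O8. The other is isobutanol, in which C2 is now a methyl group and C4 bears two methyl groups, one hydrogen and the C9 arm with its hydroxyl group. Electronic energies in the gas phase, barriers from the separated molecules; both levels on geometries from B3LYP-D3(BJ)/def2-SVP. This step's barrier reads 85.4 kcal/mol at B3LYP/def2-SVP and 78.8 kcal/mol at B3LYP-D3(BJ)/def2-SVP, a move by -6.6 kcal/mol. Of its class 68 steps are computed alike: for them that move has a median of -6.6 kcal/mol, and eight of ten lie between -8.1 kcal/mol and -5.6 kcal/mol: this step lies inside that span. For a next step of this class computed alike: add the class's median to the barrier at B3LYP/def2-SVP and allow for 1.5 kcal/mol: in eight of ten or more of these steps the sum lay that near the barrier at B3LYP-D3(BJ)/def2-SVP. For this step the sum is 78.8 kcal/mol and the barrier at B3LYP-D3(BJ)/def2-SVP 78.8 kcal/mol: 0.0 kcal/mol apart, within the allowance; with nothing added the two barriers lie 6.6 kcal/mol apart; this step is itself among the 68 steps counted.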